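In `c1ccc([C:1]#[N+:2][S-:5])cc1.CO[CH:6]=[CH2:3]>>CO[C@H:6]1[C:1](c2ccccc2)=[N:2][S:5][CH2:3]1`, a phenyl group sits on C1 and a methoxy group sits on C6. As drawn, from left to right, this step is a 1,3-dipolar cycloaddition of a nitrile sulfide to an alkene. The nitrile sulfide `c1ccc([C:1]#[N+:2][S-:5])cc1` is an open chain of three atoms, C1, N2 and S5, attached through C1 to the phenyl ring. C1 is joined to N2 by a triple bond, and N2 is joined to S5 by a single bond. As drawn, N2 carries a formal positive charge and S5 a formal negative charge, and the molecule is neutral overall. The two ends of the chain are C1, which bears the phenyl group, and S5, which bears no substituent. The alkene `CO[CH:6]=[CH2:3]` has a double bond between C6 and C3. C6 bears the methoxy group and one hydrogen, with its oxygen attached directly to the alkene carbon. C3 is a methylene end with two hydrogens and no other substituent. Two bonds must form. C1-C6 joins the carbon that carries the phenyl group to the carbon that carries the methoxy group, and S5-C3 joins the sulfur end of the chain to the methylene end of the alkene. In the same step, C1-N2 drops to a double bond and C6-C3 drops to a single bond. The product `CO[C@H:6]1[C:1](c2ccccc2)=[N:2][S:5][CH2:3]1` is a five-membered ring without formal charges, in which C1 bears the phenyl group and C6, now a stereocentre, bears the methoxy group and one hydrogen. Gas phase, electronic energies, barriers from the separated molecules; the geometries come from B3LYP-D3(BJ)/def2-SVP. -9.0 kcal/mol: by so much this step's barrier moves from B3LYP/def2-SVP, 17.3 kcal/mol, to B3LYP-D3(BJ)/def2-SVP, 8.3 kcal/mol. For that change the class's median is -9.6 kcal/mol over 453 steps computed alike; eight of ten lie between -11.5 kcal/mol and -7.5 kcal/mol; this step lies inside that span. A next step of this class computed alike: its barrier at B3LYP/def2-SVP plus the class's median, give or take 2.1 kcal/mol, is what to expect at B3LYP-D3(BJ)/def2-SVP: it held in eight of ten or more of these steps. This step's own sum, 7.7 kcal/mol, misses its barrier at B3LYP-D3(BJ)/def2-SVP by 0.6 kcal/mol: within the allowance.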